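Bonds to make and break in `Fc1ccc([C:4]#[N+:1][CH2-:2])cc1.C[C:3]#[C:6]c1ccco1>>C[C:3]1=[C:6](c2ccco2)[CH2:2][N:1]=[C:4]1c1ccc(F)cc1`: C4-C3 and C2-C6 are the two new bonds, and no bond breaks outright. As drawn, from left to right, this step is a 1,3-dipolar cycloaddition of a nitrile ylide to an alkyne.

The first molecule, `[CH2-:2][N+:1]#[C:4]c1ccc(F)cc1`, is the nitrile ylide. Reading along its chain: C2 is a methylene end with a formal negative charge, single-bonded to N1, which has the formal positive charge. N1 is triply bonded to C4, and C4 carries the aryl group, a benzene ring with fluorine para to C4. So C2 and C4 are the two ends of a three-atom unit, with N1 in the middle.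

The second molecule, `C[C:3]#[C:6]c1ccco1`, is an internal alkyne. C3 bears a methyl group. C6 bears a furan ring, attached through the ring carbon next to the furan oxygen. Neither alkyne carbon has a hydrogen on it.

The pairing, as drawn: the aryl-bearing end of the ylide, C4, bonds to the methyl-bearing alkyne carbon, C3, and the methylene end, C2, bonds to the furan-bearing alkyne carbon, C6.

The product, `C[C:3]1=[C:6](c2ccco2)[CH2:2][N:1]=[C:4]1c1ccc(F)cc1`, has one new five-membered ring with one nitrogen in it, and both formal charges are gone. C2 is now a ring methylene between N1 and C6. N1 bears a double bond to C4, which keeps its aryl group. C3-C6, triple in the alkyne, is a double bond in the ring, with the methyl group still on C3 and the furan ring still on C6.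

Both barriers count from the separated molecules, at B3LYP-D3(BJ)/def2-SVP in the gas phase, with geometries and harmonic frequencies of that level; in this class two molecules meet at the saddle point. Vibrations keep half a quantum each even at absolute zero: the zero-point energy; its change on the way to the saddle point goes into the barrier. This reaction's barrier: 5.5 kcal/mol in electronic energy, 6.4 kcal/mol with zero-point energy; the correction is +0.9 kcal/mol. Four in five of 31 counted reactions of the class show a correction from +0.4 kcal/mol to +1.1 kcal/mol, median +0.7 kcal/mol. Among these reactions a correction of +0.7 kcal/mol brought the electronic barrier to the one with zero-point energy, within a margin of 0.4 kcal/mol, in at least four cases in five. 5.5 kcal/mol plus 0.7 kcal/mol makes 6.2 kcal/mol; computed: 6.4 kcal/mol; the gap, 0.2 kcal/mol, lies inside the margin.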